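`C[Si](C)(C)C[C:6](=O)[O:5]/[CH:1]=[CH:7]\[CH:9]=[N:2]\C>>C[Si](C)(C)C[C:6](=O)[N:2](C)/[CH:9]=[CH:7]\[CH:1]=[O:5]`

`C/[N:2]=[CH:9]/[CH:7]=[CH:1]\[O:5][C:6](=O)c1c(F)c(F)c(F)c(F)c1F>>C[N:2](/[CH:9]=[CH:7]\[CH:1]=[O:5])[C:6](=O)c1c(F)c(F)c(F)c(F)c1F`

The pair shown is made of two reactions of a single class: from left to right as drawn, a 1,5-shift of an acyl group from oxygen to nitrogen each time.

The single change between the two structures is the group on C6: the (trimethylsilyl)methyl member carries a (trimethylsilyl)methyl group there, the pentafluorophenyl member a pentafluorophenyl group. Each left-hand side is one open-chain molecule. Its acyl carbon C6, with its carbonyl oxygen, is bonded to O5; O5 stands on C1; C1 is doubly bonded to C7; C7 is singly bonded to C9; and C9 is doubly bonded to N2, which bears a methyl group. Each right-hand side is again one open-chain molecule, an amide with an aldehyde end: C6 stands on N2, and O5 is the carbonyl oxygen at C1. The right-hand side has the N2-C6 bond, which the left-hand side lacks, and the O5-C6 bond is gone. Along the chain between these two sites, C1-O5 rises to a double bond, C7-C1 drops to a single bond, C9-C7 rises to a double bond, and N2-C9 drops to a single bond. In both members the changed group is attached directly to C6, an atom whose bonds change, on each side of the reaction: on the left C6 joins it to O5, on the right to N2. In the (trimethylsilyl)methyl member a methylene carbon is the atom on C6, and the silicon with its three methyl groups stands one bond further off. In the pentafluorophenyl member a ring carbon is the atom on C6, and the five fluorine atoms stand on the ring, further off.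

The level B3LYP-D3(BJ)/def2-SVP and electronic energy are common to the four reaction energies; in the solvent model no structure is relaxed again: reactants and products stand as optimised in the gas phase; right-hand side less left-hand side, taken between the reactant and the product, each at its lowest located minimum: that is either member's reaction energy; a difference of 1.0 kcal/mol or less is too close to call; above that, the lower reaction energy is the more negative or less positive one. The (trimethylsilyl)methyl member's reaction energy in the gas phase amounts to -6.1 kcal/mol, the pentafluorophenyl member's to -9.4 kcal/mol, so that the pentafluorophenyl member lies 3.3 kcal/mol lower. Taken in a conductor-like polarizable continuum model of toluene, the reaction energy is -8.0 kcal/mol in the (trimethylsilyl)methyl member's case and -10.6 kcal/mol in the pentafluorophenyl member's: a difference of 2.6 kcal/mol, and the pentafluorophenyl member lies lower. The difference, the pentafluorophenyl member's reaction energy less the (trimethylsilyl)methyl member's, is what a formal exchange would cost or give: the pentafluorophenyl member's reaction forwards together with the (trimethylsilyl)methyl member's backwards. Between the gas phase and the conductor-like model of toluene the shifts in reaction energy are -1.9 kcal/mol for the (trimethylsilyl)methyl member, -1.2 kcal/mol for the pentafluorophenyl member; the difference reads -3.3 kcal/mol in the gas phase and -2.6 kcal/mol in the conductor-like model of toluene and so changes by 0.7 kcal/mol. For this class the count runs over 168 pairs, which draw on 147 reactions: this change of medium shifts a reaction energy by 1.0 kcal/mol and the difference within a pair by 0.6 kcal/mol, median sizes; in eight pairs out of ten the difference changes by at most 1.2 kcal/mol; a lower member is named in the gas phase in 107 pairs; in the conductor-like model of toluene that member stays lower in 95, gives way in none, and the call is too close in 12; that count includes this pair. Given a further pair from this class, take the difference as it stands in the gas phase and use that value in the conductor-like model of toluene: eight pairs out of ten stay within 1.2 kcal/mol; of the 107 ranked pairs the ranking survives in 95; the 0.6 kcal/mol of a difference compares with 1.0 kcal/mol for a reaction energy on its own: larger, though not double; the 1.2 kcal/mol reflects how the differences scatter, not how accurate the continuum model is. Held against that rule, this pair's difference changes by 0.7 kcal/mol, within the rule's 1.2 kcal/mol; the ranking is the same both times: the pentafluorophenyl member lies lower in the gas phase and in the conductor-like model of toluene.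

How often such an estimate holds was counted on some computed cases of the class; for further cases it may hold less often.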